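In the reaction `C[C:3](=O)[O:9]/[CH:6]=[C:5](/[N+](=O)[O-])[C:4](C)=[O:8]>>C[C:3](=O)[O:8]/[C:4](C)=[C:5](/[N+](=O)[O-])[CH:6]=[O:9]`, C3 is the carbonyl carbon of an acetyl group: it carries a methyl group and its own carbonyl oxygen, and it is bonded to O9. O9 sits on C6, a carbon with one hydrogen that is double-bonded to C5. C5 bears a nitro group and the carbon C4, and C4 carries a methyl group and the carbonyl oxygen O8. The atoms O9, C6, C5, C4 and O8 thus form a chain that links the oxygen holding C3 to the oxygen that receives it.

As drawn, from left to right, this step is a 1,5-shift of an acyl group between the two oxygens of an enol ester of a 1,3-dicarbonyl compound.

One bond forms, O8-C3, and one breaks, O9-C3. In the drawn product, C6-O9 rises to a double bond and C4-C5 rises to a double bond, while O8-C4 drops to a single bond and C5-C6 drops to a single bond. What do the two bonds to C3 look like when this carbon stands between the oxygens? How far has each come, and what has happened along the chain? Does charge build up on C3 or on the oxygens? How high is the barrier, and where does the step end?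

The path runs in one stage. The optimised structure of the saddle point has 1.80 Å for O8-C3 and 1.80 Å for O9-C3 at the transition state. The bond that breaks starts from an O9-C3 distance of 1.42 Å at the reactant end of the path, and the new bond ends at an O8-C3 distance of 1.41 Å at the product end of the path.

By bond order is meant the Wiberg bond order in the IAO basis, by charge the IAO charge, at B3LYP-D3(BJ)/def2-SVP. The saddle point carries O8-C3 with a bond order of 0.42 at the transition state and O9-C3 with a bond order of 0.41. As for progress, O8-C3 stands at 44% of its change in bond order, and O9-C3 stands at 55% of its change in bond order. The two forming and breaking bonds have made 50% of their change in bond order on average, and the transition state is central. The pair of bonds shows a synchronicity of 0.89 at the transition state.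

Between the carbons of the chain, the saddle point has C4-C5 with a bond order of 1.24 at the transition state and C5-C6 with a bond order of 1.30. At its two oxygen ends stand C6-O9 with a bond order of 1.51 and O8-C4 with a bond order of 1.48.

Now the charges. The migrating carbon appears as C3 with a charge of 0.55 e at the reactant end of the path and as C3 with a charge of 0.55 e at the transition state. The oxygen that holds C3 in the reactant appears as O9 with a charge of -0.30 e at the reactant end of the path and as O9 with a charge of -0.36 e at the transition state. The oxygen that takes up C3 appears as O8 with a charge of -0.42 e at the reactant end of the path and as O8 with a charge of -0.38 e at the transition state.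

Barriers are counted from the reactant at its lowest located minimum; unless something else is named they are given in free energy (low modes after Grimme, 1 M), in the gas phase, at ωB97M-V/def2-TZVP//B3LYP-D3(BJ)/def2-SVP. For the passage of C3 between the oxygens, the calculation gives a barrier of 14.2 kcal/mol in free energy (low modes after Grimme, 1 M) above the reactant at its lowest located minimum at ωB97M-V/def2-TZVP//B3LYP-D3(BJ)/def2-SVP in the gas phase.

What does a continuum medium do to this height? Going from the gas phase to a conductor-like polarizable continuum model of acetonitrile at B3LYP-D3(BJ)/def2-SVP, in electronic energy, raises the barrier, counted from the reactant at its lowest located minimum, by 1.8 kcal/mol. Going from the gas phase to the SMD (solvation model based on density) continuum model of acetonitrile at B3LYP-D3(BJ)/def2-SVP, in electronic energy, moves the barrier, counted from the reactant at its lowest located minimum, by 0.9 kcal/mol, which counts as about the same.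

Where does the step end? The computed step closes with a reaction energy of 2.3 kcal/mol in free energy (low modes after Grimme, 1 M) between the separate, relaxed molecules of the two sides at ωB97M-V/def2-TZVP//B3LYP-D3(BJ)/def2-SVP in the gas phase.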